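Start with the groups on `Fc1cc(F)cc([C:4](=[CH2:9])[N-:6][N+:8]#[C:5]c2ccccc2)c1>>Fc1cc(F)cc([C:4]2=[N:6][N:8]=[C:5](c3ccccc3)[CH2:9]2)c1`. C4 carries a difluorophenyl ring and is double-bonded to the methylene end C9. C5 carries a plain phenyl ring. N6 bears the formal negative charge, N8 bears the formal positive charge, and these two nitrogens link C4 to C5.

As drawn, from left to right, this step is a 1,5-electrocyclisation of an N-vinyl nitrile imine.

The product `Fc1cc(F)cc([C:4]2=[N:6][N:8]=[C:5](c3ccccc3)[CH2:9]2)c1` has a five-membered ring and no formal charges. C5-C9 forms. N6-C4 rises to a double bond, and C4-C9 drops to a single bond. C5-N8 is drawn triple on the left and double on the right.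

What is open: how close do C5 and C9 get at the transition state, how far have the neighbouring bonds shifted by then, and does charge pass between the two closing carbons?

The forming bond shows a C5-C9 distance of 2.41 Å at the transition state, and next comes a C5-C9 distance of 1.51 Å at the product end of the path. For the bonding, bond orders are Wiberg bond orders in the IAO basis and charges are IAO charges, at B3LYP-D3(BJ)/def2-SVP. How far has the new bond come? In the calculation, C5-C9 stands at 26% of its change in bond order at the transition state, with C5-C9 with a bond order of 0.31. Around it stand N6-C4 with a bond order of 1.28, C5-N8 with a bond order of 1.98 and C4-C9 with a bond order of 1.52.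

Now the charges. C5 has a charge of 0.06 e on C5 at the reactant end of the path and a charge of 0.06 e on C5 at the transition state. C9 has a charge of -0.37 e on C9 at the reactant end of the path and a charge of -0.38 e on C9 at the transition state.

Where does this point lie between the two ends? The transition state is early. Does the path break up on the way? Here the path has a single stage.

Now the energy. Note for later: energies are given in free energy (harmonic, 1 M) at ωB97X-D/def2-TZVP//B3LYP-D3(BJ)/def2-SVP in the gas phase, unless something else is named, and a barrier is counted from the minimum at the reactant end of the path. How high is the climb? The step costs a barrier in free energy (harmonic, 1 M) above the minimum at the reactant end of the path at ωB97X-D/def2-TZVP//B3LYP-D3(BJ)/def2-SVP in the gas phase that comes to 16.9 kcal/mol. And where does it end? The path closes with a reaction energy of -44.9 kcal/mol in free energy (harmonic, 1 M) between the minima at the two ends of the path at ωB97X-D/def2-TZVP//B3LYP-D3(BJ)/def2-SVP in the gas phase.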